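Which bond has to go here? Read it off the reaction as drawn: `COC(=O)[C:3]1(C(=O)OC)[CH2:8][N:7]1c1ccncc1>>COC(=O)[C-:3](C(=O)OC)[N+:7](c1ccncc1)=[CH2:8]`. You can see that C3-C8 breaks. N7-C8 rises to a double bond. The reactant on the left holds a three-membered ring of two carbons and one nitrogen. C3 bears the two ester groups, and N7 bears the pyridine ring. On the right, C3 carries a formal negative charge and N7 a formal positive one.

The step drawn here, read from left to right, is a ring opening of an aziridine to an azomethine ylide.

How high is the climb to the saddle point of this step? And when somebody quotes "the barrier", which number do they mean? Two things are open to you: the kind of energy and the starting point of the count. Take them in turn.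

The level is ωB97M-V/def2-TZVP//B3LYP-D3(BJ)/def2-SVP in the gas phase and the energies are given in electronic energy, unless something else is named; a barrier is counted from the reactant at its lowest located minimum. On that footing the step has a barrier of 35.8 kcal/mol in electronic energy above the reactant at its lowest located minimum at ωB97M-V/def2-TZVP//B3LYP-D3(BJ)/def2-SVP in the gas phase.

Now go through the kinds of energy one by one. What does zero-point energy do? With it, the step has a barrier of 34.1 kcal/mol in electronic energy with zero-point energy above the reactant at its lowest located minimum at ωB97M-V/def2-TZVP//B3LYP-D3(BJ)/def2-SVP in the gas phase. Look at the correction alone: going from electronic energy to electronic energy with zero-point energy at B3LYP-D3(BJ)/def2-SVP in the gas phase lowers the barrier, counted from the reactant at its lowest located minimum, by 1.7 kcal/mol.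

What about enthalpy? Here you have a barrier of 34.2 kcal/mol in enthalpy above the reactant at its lowest located minimum at ωB97M-V/def2-TZVP//B3LYP-D3(BJ)/def2-SVP in the gas phase. Again, the correction alone: going from electronic energy to enthalpy at B3LYP-D3(BJ)/def2-SVP in the gas phase lowers the barrier, counted from the reactant at its lowest located minimum, by 1.7 kcal/mol.

Next comes the free energy. Taken for activation, it is the difference between the saddle point and the starting minimum at a chosen temperature and standard state, and it is the quantity that enters a rate. In the harmonic treatment the step has a barrier of 33.8 kcal/mol in free energy (harmonic, 1 atm) above the reactant at its lowest located minimum at ωB97M-V/def2-TZVP//B3LYP-D3(BJ)/def2-SVP in the gas phase. The correction here is this: going from electronic energy to free energy (harmonic, 1 atm) at B3LYP-D3(BJ)/def2-SVP in the gas phase lowers the barrier, counted from the reactant at its lowest located minimum, by 2.0 kcal/mol.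

Now the low modes. Treat them after Grimme and you arrive at a barrier of 34.0 kcal/mol in free energy (low modes after Grimme, 1 atm) above the reactant at its lowest located minimum at ωB97M-V/def2-TZVP//B3LYP-D3(BJ)/def2-SVP in the gas phase. For that correction, going from electronic energy to free energy (low modes after Grimme, 1 atm) at B3LYP-D3(BJ)/def2-SVP in the gas phase lowers the barrier, counted from the reactant at its lowest located minimum, by 1.8 kcal/mol.

And the standard state? Harmonic again, the step has a barrier of 33.8 kcal/mol in free energy (harmonic, 1 M) above the reactant at its lowest located minimum at ωB97M-V/def2-TZVP//B3LYP-D3(BJ)/def2-SVP in the gas phase. With the low modes after Grimme, it has a barrier of 34.0 kcal/mol in free energy (low modes after Grimme, 1 M) above the reactant at its lowest located minimum at ωB97M-V/def2-TZVP//B3LYP-D3(BJ)/def2-SVP in the gas phase.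

From where is all of this counted? Every barrier so far starts at the reactant at its lowest located minimum. The minimum at the reactant end of the path is a starting point of its own. Counted from there, the step has a barrier of 35.4 kcal/mol in electronic energy above the minimum at the reactant end of the path at ωB97M-V/def2-TZVP//B3LYP-D3(BJ)/def2-SVP in the gas phase.

And where does the step lead you?

The step shows a 9.0 kcal/mol reaction energy in electronic energy between the minima at the two ends of the path at B3LYP-D3(BJ)/def2-SVP in the gas phase.

The same step has a 15.7 kcal/mol reaction energy in electronic energy between the minima at the two ends of the path at ωB97M-V/def2-TZVP//B3LYP-D3(BJ)/def2-SVP in the gas phase.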